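`O=[C:8]=[C:5](F)F.CC[C:3]#[CH:1]`

C5-C3 and C8-C1 are the two bonds that have to be made in `O=[C:8]=[C:5](F)F.CC[C:3]#[CH:1]>>CC[C:3]1=[CH:1][C:8](=O)[C:5]1(F)F`. Every old connection stays: C5-C8 drops to a single bond, and C1-C3 goes from triple to double. C5 keeps its two fluorines, C8 its oxygen and C3 its ethyl group. The product `CCC1=CC(=O)C1(F)F` has a four-membered ring. The step drawn here, read from left to right, is a [2+2] cycloaddition of a ketene with an alkyne to a cyclobutenone.

What does anyone mean, then, by the barrier of this step? How high is the saddle point, in which kind of energy, and counted from where? Each answer needs a definition before it needs a number. One convention comes ahead of any figure: unless the sentence names something else, read every energy as electronic energy at ωB97M-V/def2-TZVP on geometries from B3LYP-D3(BJ)/def2-SVP in the gas phase and every barrier as measured from the separated molecules. On that convention the calculation finds a 5.7 kcal/mol barrier above the separated molecules, in electronic energy at ωB97M-V/def2-TZVP//B3LYP-D3(BJ)/def2-SVP in the gas phase.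

Is that figure safe once zero-point energy enters? The step then shows a 6.1 kcal/mol barrier above the separated molecules, in electronic energy with zero-point energy at ωB97M-V/def2-TZVP//B3LYP-D3(BJ)/def2-SVP in the gas phase. What about enthalpy? Here the step has a 5.7 kcal/mol barrier above the separated molecules, in enthalpy at ωB97M-V/def2-TZVP//B3LYP-D3(BJ)/def2-SVP in the gas phase. The free energy of activation is the free energy of the saddle point minus the free energy of the starting point of the count, at a stated temperature and standard state. With harmonic vibrations throughout, the computed climb comes out as a 17.2 kcal/mol barrier above the separated molecules, in free energy (harmonic, 1 atm) at ωB97M-V/def2-TZVP//B3LYP-D3(BJ)/def2-SVP in the gas phase. How much hangs on the low modes? Treating them after Grimme brings an 18.2 kcal/mol barrier above the separated molecules, in free energy (low modes after Grimme, 1 atm) at ωB97M-V/def2-TZVP//B3LYP-D3(BJ)/def2-SVP in the gas phase. The standard state still has to be fixed. The harmonic treatment then yields a 15.3 kcal/mol barrier above the separated molecules, in free energy (harmonic, 1 M) at ωB97M-V/def2-TZVP//B3LYP-D3(BJ)/def2-SVP in the gas phase. With Grimme's low modes the same question ends at a 16.3 kcal/mol barrier above the separated molecules, in free energy (low modes after Grimme, 1 M) at ωB97M-V/def2-TZVP//B3LYP-D3(BJ)/def2-SVP in the gas phase.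

Every one of these figures starts from the separated molecules, and that start is itself a choice. The two partners also form a complex, a zero of its own. Counted from there, the calculation has an 8.6 kcal/mol barrier above the complex of the two partners, in electronic energy at ωB97M-V/def2-TZVP//B3LYP-D3(BJ)/def2-SVP in the gas phase. The free-energy counterpart is a 10.1 kcal/mol barrier above the complex of the two partners, in free energy (low modes after Grimme, 1 M) at ωB97M-V/def2-TZVP//B3LYP-D3(BJ)/def2-SVP in the gas phase.

Where does the step lead? The path ends with a -69.7 kcal/mol reaction energy between the minima at the two ends of the path, in electronic energy at B3LYP-D3(BJ)/def2-SVP in the gas phase. It also shows a -70.8 kcal/mol reaction energy between the minima at the two ends of the path, in electronic energy at ωB97M-V/def2-TZVP//B3LYP-D3(BJ)/def2-SVP in the gas phase.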